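Notes for later, starting from what sits on the reacting atoms in `C/[N:4]=[N+:8](\C)[N-:5]C(=O)C(F)F.C[C:7]#[CH:6]>>C[N:4]1[N:8](C)[N:5](C(=O)C(F)F)[C:7](C)=[CH:6]1`.

As drawn, from left to right, this step is a 1,3-dipolar cycloaddition of an azimine to an alkyne.

The azimine `C/[N:4]=[N+:8](\C)[N-:5]C(=O)C(F)F` is an open chain of three nitrogens: N4, N8 and N5. N4 carries a methyl group and is double-bonded to N8. N8, the middle nitrogen, has a formal plus charge and a methyl group of its own. N5 has the formal minus charge and carries an acyl group: a carbonyl carbon whose other substituent is a carbon with two fluorines and one hydrogen. The two ends of the chain therefore carry different groups, methyl on N4 and acyl on N5.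

The alkyne `C[C:7]#[CH:6]` is propyne, with its triple bond between C6 and C7. C6 is the terminal carbon and bears one hydrogen. C7 bears a methyl group.

Now the pairing, as drawn. N4 joins C6, which puts the methyl-bearing nitrogen on the hydrogen-bearing carbon. N5 joins C7, which puts the acyl-bearing nitrogen on the methyl-bearing carbon. N4-C6 and N5-C7 are the two bonds that form, and no bond breaks. N4-N8 drops to a single bond. C6-C7 drops to a double bond. The line between N8 and N5 is drawn single on both sides of the arrow.

The product `C[N:4]1[N:8](C)[N:5](C(=O)C(F)F)[C:7](C)=[CH:6]1` is a five-membered ring closed by the two new bonds, drawn with no formal charges and with its one ring double bond between C6 and C7. Each of the three nitrogens now has three single bonds: N4 to its methyl group, N8 and C6; N8 to its methyl group, N4 and N5; N5 to the acyl group, N8 and C7. C6 keeps its hydrogen and C7 its methyl group.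

B3LYP-D3(BJ)/def2-SVP for energies, geometries and harmonic frequencies alike, ideal gases at 298.15 K and 1 atm each; in this class two molecules meet at the saddle point, and barriers count from the separated molecules. Added here are the changes in zero-point energy and thermal enthalpy and the entropy term, which is minus the temperature times the change in entropy. The barrier goes from 5.5 kcal/mol in electronic energy to 19.2 kcal/mol in free energy: by +13.7 kcal/mol. By itself the entropy term is +13.2 kcal/mol: two molecules that moved freely are one unit at the saddle point, and that motion is now vibration. Four in five of 338 counted reactions of the class show a correction from +12.1 kcal/mol to +14.7 kcal/mol, median +13.7 kcal/mol; here it lies inside that range. A margin of 1.6 kcal/mol around the electronic barrier plus 13.7 kcal/mol took in at least four in five of these reactions: keep it for a further reaction. Here: 5.5 kcal/mol plus 13.7 kcal/mol makes 19.2 kcal/mol, against 19.2 kcal/mol computed: 0.0 kcal/mol apart, inside the margin. This step's electronic barrier is better taken from ωB97M-V/def2-TZVP, which on the same geometries gives 12.6 kcal/mol.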